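Groups at the reacting atoms first, from `C/[N+:3]([CH2-:4])=[CH:9]/[C:6](C)=[O:10].Cl[C:2]#[CH:8]>>C[N:3]1[CH2:4][C:2](Cl)=[CH:8][C@H:9]1[C:6](C)=[O:10]`: an acetyl group on C9, a methyl group on N3 and a chlorine on C2. As drawn, from left to right, this step is a 1,3-dipolar cycloaddition of an azomethine ylide to an alkyne.

The ylide has a three-atom core of C4, N3 and C9. C4 is a methylene end with the formal minus charge. N3 has the formal plus charge and is double-bonded to C9, which carries one hydrogen besides its acetyl group. The alkyne is a two-carbon unit with a triple bond, and C8 carries its one hydrogen. Two bonds form: C4-C2 joins the methylene end to the chlorine-bearing carbon, and C9-C8 joins the acetyl-bearing carbon to the hydrogen-bearing alkyne carbon. The product is a five-membered ring of N3, C4, C2, C8 and C9, with no formal charges. In that ring, C8-C2 is drawn as a double bond, the nitrogen-carbon link to C9 is drawn as a single bond, and C9 is a stereocentre.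

The structures are the gas-phase ones throughout, and a solvent model is laid on them in single-point calculations; a barrier is counted from the separated molecules; one level serves throughout, B3LYP-D3(BJ)/def2-SVP, and the energies are electronic. The barrier of this step is 2.8 kcal/mol in the gas phase, 3.8 kcal/mol in a conductor-like polarizable continuum model of toluene: the change of medium shifts the barrier by +1.0 kcal/mol. Across the 142 steps counted in this class, the same change of medium shifts the barrier by +1.4 kcal/mol in the median, and by +1.0 kcal/mol to +1.7 kcal/mol in eight of ten; this step belongs to those counted and lies at the lower edge of that span. Turning to a further step of this class, to get the barrier in the conductor-like model of toluene, add 1.4 kcal/mol to the one in the gas phase, plus or minus 0.4 kcal/mol, the farthest that the span runs from its median; the margin tells how well the one medium's barrier can stand in for the other's, nothing on the continuum model's accuracy. With this step's own numbers the rule reads 2.8 kcal/mol plus 1.4 kcal/mol, or 4.2 kcal/mol, while the conductor-like model of toluene gives 3.8 kcal/mol; the gap, 0.4 kcal/mol, lies inside the margin; had nothing been added, 1.0 kcal/mol would lie between the two.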